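In the reaction as drawn, `O(C)c1cc(c([c:2]c1OC[CH:1]=[CH2:4])-c1nc(nc2[nH]cc(c12)C#N)SCC(N1CCC1)=O)Cl>>Clc1cc(c2[c:2](c1-c1c3c(c[nH]c3nc(n1)SCC(=O)N1CCC1)C#N)[CH2:4][CH:1]CO2)OC`, the aryl radical centre C2 is bonded to two ring carbons: one bears a fused heterocycle, the other the allyloxy oxygen. That oxygen carries a methylene group bonded to the alkene carbon C1, and C4 is the terminal methylene end of the alkene. The change drawn is a closure of a six-membered ring by an aryl radical on an allyl group. The C4-C2 bond forms, C4-C1 falls to a single bond, and C1 bears the radical centre in the product.

From the structures one would expect the intermolecular addition of an aryl radical to a terminal alkene to set the baseline for the barrier. The forecaster reasoned that the added cost would come from the tether. The link through oxygen would have to fold until C4 reached the radical orbital at a suitable angle. The forecaster expected the barrier to lie somewhat above the baseline. The forecaster reasoned that a strong sigma bond replacing a pi bond should make the step strongly exothermic, and that the transition state should be early. It expected the forming C4-C2 bond to be long there, and the tether should shorten it slightly.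

In the calculation, the reactant has C4-C1 at 1.32 Å at the path's reactant end. The computed saddle point has C4-C2 at 2.31 Å at the saddle and a C4-C1 distance of 1.35 Å in the transition state. The guess of 2.31 Å for C4-C2 turned out right to the printed digit. The product shows a C4-C2 length of 1.51 Å at the path's product end and a C4-C1 distance of 1.48 Å at the path's end.

Next comes the height of the step. The measure is gas-phase electronic energy, from the minimum at the start of the path. Behind both geometries and energies stands OrbMol v2 (a neural network potential). The computed climb comes out as a barrier of 5.0 kcal/mol. The blind guess of 7.5 kcal/mol for the barrier proved 2.5 kcal/mol too high. The energy balance of the step is a -39.3 kcal/mol reaction energy, from one end of the path to the other. A single starting conformer lies behind the barrier. The potential was trained to match ωB97M-V with def2-TZVPD.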